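`CS[CH:2]=[C:9]=O.CC(C)[CH:8]=[O:1]`

A methylthio group, attached through its sulfur, stands on C2 of the ketene `CS[CH:2]=[C:9]=O`, and C2 also carries one hydrogen. C2 is the end carbon of the ketene chain. Its neighbour C9 is the central carbon, double-bonded to C2 on one side and to the terminal oxygen on the other, and it carries neither hydrogen nor substituent. An isopropyl group stands on C8 of the aldehyde `CC(C)[CH:8]=[O:1]`. C8 is the carbonyl carbon and also carries one hydrogen, and O1 is the carbonyl oxygen. The two molecules become joined at two places. C2-C8 forms as a new carbon-carbon bond between the end carbon of the ketene and the carbonyl carbon of the aldehyde, and C9-O1 forms as a new carbon-oxygen bond between the central ketene carbon and the aldehyde oxygen. In the same step C2-C9 drops to a single bond and C8-O1 drops to a single bond. The product `CS[C@@H:2]1[C:9](=O)[O:1][C@H:8]1C(C)C` is a cyclic ester whose four-membered ring holds three carbons and one oxygen. Going round the ring, C2 is bonded to C9, C9 to O1, O1 to C8, and C8 back to C2. The terminal oxygen of the ketene stays on C9 as a carbonyl oxygen outside the ring, so C9 and O1 make up the ester group. The methylthio group stays on C2, which keeps its hydrogen and is bonded to the ester carbon C9. The isopropyl group stays on C8, which keeps its hydrogen and is bonded to the ring oxygen O1. The two groups therefore stand on neighbouring ring carbons, and C2 and C8 are both drawn as stereocentres with a defined configuration.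
A card of this reaction's class is counted over 31 reactions that we have computed ourselves, each with a path that joins its two ends; each is, as drawn, a [2+2] cycloaddition of a ketene with a carbonyl compound to a beta-lactone; all of them pair a monosubstituted ketene with an aliphatic aldehyde, come from parent structures in which the group on the ketene's end carbon and the group on the aldehyde's carbonyl carbon are varied, and have 9 to 12 non-hydrogen atoms in all. A barrier counts from the separated molecules; all energies are electronic, at ωB97M-V/def2-TZVP//B3LYP-D3(BJ)/def2-SVP in the gas phase. From 11.7 kcal/mol to 23.1 kcal/mol run the middle eight tenths of the card's barriers; the median of all is 17.9 kcal/mol. How far such an estimate carries, the members show: left out in turn and given the median of the others, they are missed by 3.3 kcal/mol on the mean; for 48% of them the estimate lies within two kcal/mol. For this reaction the estimate, the median of the other members, is 17.8 kcal/mol. Its calculated barrier is 21.2 kcal/mol. This barrier lies inside the span in which eight of ten of the card's barriers lie. The estimate came out 3.4 kcal/mol too low, a miss about as large as the card's mean error of 3.3 kcal/mol. At the saddle point, C2-C8 measures 2.10 Å to 2.45 Å in eight of ten of the card's reactions, 2.33 Å by the card's estimate and 2.50 Å in the calculation; C9-O1 measures 1.68 Å to 2.10 Å in eight of ten of the card's reactions, 1.83 Å by the card's estimate and 1.67 Å in the calculation. By how far its bonds have changed, this is an early transition state.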